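`c1csc([C:8]#[CH:7])c1.C[B:9](C)[Cl:6]>>C[B:9](C)/[C:8](c1cccs1)=[CH:7]\[Cl:6]`

`FC(F)(F)[C:8]#[CH:7].C[B:9](C)[Cl:6]>>C[B:9](C)/[C:8](C(F)(F)F)=[CH:7]\[Cl:6]`

The two reactions shown share their class: either one, taken from left to right as drawn, is a haloboration of an alkyne, boron and the halogen adding to one side over four centres.

Both reactions have the same boron partner on the left-hand side: boron B9 carrying two methyl groups and the chlorine Cl6. Beside it, in the 2-thienyl member and the trifluoromethyl member alike, stands a terminal alkyne, with C7 carrying a hydrogen and C8 carrying the group that differs. The right-hand side of each reaction is one molecule, an alkene in which C7 holds Cl6 and its hydrogen, while C8 holds B9 and the group that differs. Two bonds are new on the right-hand side: C8-B9 and C7-Cl6. The bond B9-Cl6 is gone. C8-C7, drawn triple on the left, is drawn double on the right. The one group changed from member to member is the substituent on C8. In the 2-thienyl member it is a five-membered ring of four carbons and one sulfur, joined through the ring carbon next to sulfur. In the trifluoromethyl member it is a carbon bearing three fluorines. On both sides of each reaction, this group sits directly on C8, an atom whose bonds change.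

Either member's reaction energy is a difference between the separate, relaxed molecules of the two sides: right-hand side less left-hand side; two reaction energies within 1.0 kcal/mol of each other are too close to call; otherwise the more negative one is named as the lower; reactants and products keep the structures optimised at B3LYP-D3(BJ)/def2-SVP, at whichever level their energy is computed; the four reaction energies are electronic energies, computed for the gas phase.

The 2-thienyl member's reaction energy at B3LYP/def2-SVP amounts to -6.1 kcal/mol, the trifluoromethyl member's to -16.6 kcal/mol: the trifluoromethyl member is lower in reaction energy by 10.5 kcal/mol.

At B3LYP-D3(BJ)/def2-SVP, -13.7 kcal/mol is computed as the reaction energy of the 2-thienyl member, -22.7 kcal/mol as that of the trifluoromethyl member: the trifluoromethyl member is lower in reaction energy by 9.0 kcal/mol.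

The difference, the trifluoromethyl member's reaction energy less the 2-thienyl member's, is what a formal exchange would cost or give: the trifluoromethyl member's reaction forwards together with the 2-thienyl member's backwards.

From B3LYP/def2-SVP to B3LYP-D3(BJ)/def2-SVP, -7.6 kcal/mol is the shift of the 2-thienyl member's reaction energy and -6.1 kcal/mol that of the trifluoromethyl member's; the difference between the two changes by 1.5 kcal/mol, from -10.5 kcal/mol to -9.0 kcal/mol.

The count for this class covers 52 pairs built from 61 reactions: one reaction energy shifts by 7.7 kcal/mol and a pair's difference by 0.5 kcal/mol (median sizes); in eight pairs out of ten the difference changes by 1.5 kcal/mol at most; a lower member can be named at B3LYP/def2-SVP in 28 pairs: at B3LYP-D3(BJ)/def2-SVP the same member is lower in 24, the other in none, and the call is too close in 4; this pair is one of the pairs counted for the class.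

On a further pair from this class, carry the difference at B3LYP/def2-SVP over unchanged; eight times out of ten the difference at B3LYP-D3(BJ)/def2-SVP lies within 1.5 kcal/mol of that; the ranking is kept in 24 of 28 ranked pairs; single reaction energies are shifted at least twice as much, 7.7 kcal/mol against 0.5 kcal/mol in the median; the accuracy of either level is not what these counts test.

The rule, applied to this pair, misses by 1.5 kcal/mol, within the 1.5 kcal/mol allowed; and the trifluoromethyl member keeps the lower reaction energy from B3LYP/def2-SVP to B3LYP-D3(BJ)/def2-SVP.

How often such an estimate holds was counted on some computed cases of the class; for further cases it may hold less often.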